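Which way round does the ring close when `[O-][N+]#CBr` meets `C=C(Cl)C(=O)OC`?

Let us start with what the drawings alone tell us. In `Br[C:9]#[N+:5][O-:4]` the chain runs from O4 through N5 to C9, and C9 carries the bromine. O4 and C9 are the two ends of that chain, and each can take a new bond. In `COC(=O)[C:1](Cl)=[CH2:2]` the double bond joins C1 and C2. C1 carries the chlorine and the ester group, while C2 is a bare methylene end with two hydrogens. One alkene carbon therefore has two substituents and the other has none.

Now the fork. The ring can close in two ways, and each way joins C9 to one alkene carbon and O4 to the other. On the path named substituted carbon at carbon, C9-C1 forms and O4-C2 forms, and the product is `COC(=O)[C@@:1]1(Cl)[CH2:2][O:4][N:5]=[C:9]1Br`. On the path named substituted carbon at oxygen, C9-C2 forms and O4-C1 forms, and the product is `COC(=O)[C@:1]1(Cl)[CH2:2][C:9](Br)=[N:5][O:4]1`. In either case C1-C2 drops to a single bond, C9-N5 drops from a triple to a double bond, and the new ring holds five atoms: C1, C2, O4, N5 and C9. Both paths start from the same two molecules, and in both transition states the ester carbonyl group is s-cis to the reacting C1-C2 double bond.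

Before any numbers, here is what a forecaster expected from the structures alone. The forecaster reasoned that the carbon-carbon bond would be the tighter of the two new bonds at the transition state. It thought that C9 would therefore be the end most sensitive to what sits on its partner. The forecaster expected that C9 would pay a price on C1 and nothing on the open C2. It reasoned that the small O4 would tolerate C1 far better. The forecaster reasoned that the ester group would polarize the alkene and leave C2 electron-poor. It mistook C9 for the nucleophilic end, which in a nitrile oxide is the oxygen, and so thought that C2 should suit C9. It argued that O4 should settle on C1 with the lone pairs of chlorine helping there. The forecaster expected that the substituted carbon at oxygen path would have the lower barrier. It judged that the gap between the two barriers would be clear and guessed a size for it.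

Barriers are counted from the separated molecules; unless something else is named they are given in electronic energy, in the gas phase, at ωB97M-V/def2-TZVP//B3LYP-D3(BJ)/def2-SVP. The blind forecast that the substituted carbon at oxygen path would have the lower barrier holds: the barrier in electronic energy above the separated molecules at ωB97M-V/def2-TZVP//B3LYP-D3(BJ)/def2-SVP in the gas phase on the substituted carbon at carbon path, 10.5 kcal/mol, is higher than that on the substituted carbon at oxygen path, 8.5 kcal/mol. As to the size of the gap, the blind forecast of 2.5 kcal/mol for the gap by which the substituted carbon at oxygen path would lie below the other, both barriers taken in electronic energy above the separated molecules at ωB97M-V/def2-TZVP//B3LYP-D3(BJ)/def2-SVP in the gas phase, came out 0.5 kcal/mol too large, which counts as a hit.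

Those are the heights, and now we can walk along each path to its saddle point. Bond orders are Wiberg bond orders in the IAO basis, at B3LYP-D3(BJ)/def2-SVP.

Take the path that joins C9 to C1. Its transition state has 2.28 Å for C9-C1 and 2.19 Å for O4-C2 at the transition state of the substituted carbon at carbon path. By these lengths, the guess that the carbon-carbon bond would be the tighter of the two does not hold on this path. Turning from length to bond order, C9-C1 has covered 25% of the way to its product bond order, and O4-C2 has covered 29% of the way to its product bond order. O4-C2 and C9-C1 are about equally far along at the transition state of the substituted carbon at carbon path.

Now take the path that joins C9 to C2, with O4 bound for C1. The optimised structure of its transition state has 2.19 Å for C9-C2 and 2.53 Å for O4-C1 at the transition state of the substituted carbon at oxygen path. For bond order, C9-C2 has covered 29% of the way to its product bond order, and O4-C1 has covered 14% of the way to its product bond order.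

Looking at both saddle points side by side, the transition state is early in both paths.

Back to the two barriers. The barrier in electronic energy above the separated molecules at ωB97M-V/def2-TZVP//B3LYP-D3(BJ)/def2-SVP in the gas phase of the substituted carbon at oxygen path lies 2.0 kcal/mol below that of the substituted carbon at carbon path. On that count, the substituted carbon at oxygen path is favoured over the substituted carbon at carbon path, of the paths computed.

What about the two products themselves? The reaction energy in electronic energy between the separate, relaxed molecules of the two sides at ωB97M-V/def2-TZVP//B3LYP-D3(BJ)/def2-SVP in the gas phase on the substituted carbon at carbon path, -51.7 kcal/mol, is higher than that on the substituted carbon at oxygen path, -57.2 kcal/mol.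

Each barrier has a second value as well. The barrier in electronic energy above the separated molecules at B3LYP-D3(BJ)/def2-SVP in the gas phase on the substituted carbon at oxygen path, 3.2 kcal/mol, is lower than that on the substituted carbon at carbon path, 5.8 kcal/mol.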